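Let us put the reaction on the board: `Cl[c:8]1o[cH:4][cH:5][cH:1]1.C1COC([CH:9]=[O:7])O1>>Cl[C@@:8]12O[C@@H:4]([CH:5]=[CH:1]1)[O:7][C@H:9]2C1OCCO1`. We read the groups straight off the drawing. C8 of the five-membered ring carries the chlorine, C4 carries a hydrogen, and the ring oxygen stands between them. C9 is the aldehyde carbon of the partner, O7 is its oxygen, and the 1,3-dioxolan-2-yl group stands on C9. Two bonds form, C8-C9 and C4-O7.

Now we make the one change, and we make it on C9 itself, an atom that gains a bond. The partner becomes `CC(=O)OC[CH:9]=[O:7]`, and C9 now carries the acetoxymethyl group. The other molecule, `Clc1ccco1`, stays as it is. The 1,3-dioxolan-2-yl group reaches C9 through a carbon bonded to two oxygens. The acetoxymethyl group reaches it through a methylene bonded to one ester oxygen.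

What should the change do? From the structures one would expect the barrier to answer mostly to how electron-poor C9 is. The forecaster reasoned that two oxygens on the neighbouring carbon would pull harder on the carbonyl than the one oxygen of the acetoxymethyl group. The forecaster expected the branched carbon to work against this in the endo arrangement. The forecaster concluded that the 1,3-dioxolan-2-yl member would have the lower barrier, and that the branching would trim the gap.

Here the level is ωB97M-V/def2-TZVP//B3LYP-D3(BJ)/def2-SVP in the gas phase, energies are told in electronic energy and a barrier is measured from the separated molecules, save where something else is named. On the direction of the effect, the blind forecast that the 1,3-dioxolan-2-yl member would have the lower barrier holds: the barrier in electronic energy above the separated molecules at ωB97M-V/def2-TZVP//B3LYP-D3(BJ)/def2-SVP in the gas phase for the 1,3-dioxolan-2-yl member, 17.7 kcal/mol, is lower than that for the acetoxymethyl member, 21.0 kcal/mol. The blind forecast of 1.5 kcal/mol for the gap by which the 1,3-dioxolan-2-yl member would lie below the other, both barriers taken in electronic energy above the separated molecules at ωB97M-V/def2-TZVP//B3LYP-D3(BJ)/def2-SVP in the gas phase, came out 1.8 kcal/mol too small, which counts as a hit. In the calculation, the barrier in electronic energy above the separated molecules at ωB97M-V/def2-TZVP//B3LYP-D3(BJ)/def2-SVP in the gas phase of the 1,3-dioxolan-2-yl member lies 3.3 kcal/mol below that of the acetoxymethyl member.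

We go to the saddle points now, and we ask about the bond on the changed atom. By bond order is meant the Wiberg bond order in the IAO basis, at B3LYP-D3(BJ)/def2-SVP. Take C8-C9: C8-C9 at the transition state of the 1,3-dioxolan-2-yl member, 1.84 Å, is shorter than that bond at the transition state of the acetoxymethyl member, 1.91 Å. Across the ring lies the other new bond: C4-O7 at the transition state of the acetoxymethyl member, 2.00 Å, is shorter than that bond at the transition state of the 1,3-dioxolan-2-yl member, 2.07 Å. Within the 1,3-dioxolan-2-yl member, at the transition state of the 1,3-dioxolan-2-yl member, C8-C9 is further along than C4-O7. The two members are about the same in the share of its change in bond order that C8-C9 has made and the share of its change in bond order that C4-O7 has made, all at the transition state. As for the position along the path, the transition state is central in both members.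

Where does the step end? The reaction energy in electronic energy between the separate, relaxed molecules of the two sides at ωB97M-V/def2-TZVP//B3LYP-D3(BJ)/def2-SVP in the gas phase for the 1,3-dioxolan-2-yl member, -5.0 kcal/mol, is lower than that for the acetoxymethyl member, -3.3 kcal/mol. Back to the barriers for one more look: the barrier in electronic energy above the separated molecules at B3LYP-D3(BJ)/def2-SVP in the gas phase for the 1,3-dioxolan-2-yl member, 14.5 kcal/mol, is lower than that for the acetoxymethyl member, 17.8 kcal/mol.

Does the C8-C9 distance at the transition state go along with the barrier here?

In this pair the lower barrier in electronic energy above the separated molecules at ωB97M-V/def2-TZVP//B3LYP-D3(BJ)/def2-SVP in the gas phase goes with the shorter C8-C9 distance at the transition state.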